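In the azide `CC(C)[N:9]=[N+:4]=[N-:2]`, the isopropyl group sits on N9, at one end of the nitrogen chain; N4 stands in the middle, and N2, at the other end, carries no substituent. In the alkyne `C[C:5]#[C:1]c1ccoc1`, the two carbons of the triple bond are differently substituted: C5 bears a methyl group and C1 bears a furan ring. The reaction as drawn is `CC(C)[N:9]=[N+:4]=[N-:2].C[C:5]#[C:1]c1ccoc1>>CC(C)[n:9]1[n:4][n:2][c:5](C)[c:1]1-c1ccoc1`.

As drawn, from left to right, this step is a 1,3-dipolar cycloaddition of an azide to an alkyne.

The new bonds are N9-C1 and N2-C5. They place the isopropyl group and the furan ring on neighbouring atoms of the product, N9 and C1, while the methyl group stands on C5, next to N2.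

The saddle point and the minima on both sides were optimised at B3LYP-D3(BJ)/def2-SVP in the gas phase, and at the saddle point the reacting atoms form a ring of five atoms. Every other level taken up below is a single point on those geometries. How high is the barrier at the level of the geometries? How far does that number differ from one level to the next, and what happens to the reaction energy?

Unless something else is named, an energy here is an electronic energy at B3LYP-D3(BJ)/def2-SVP in the gas phase and a barrier is counted from the separated molecules. The calculation gives a 14.7 kcal/mol barrier above the separated molecules, in electronic energy at B3LYP-D3(BJ)/def2-SVP in the gas phase. For the step as a whole there stands a reaction energy that comes to -71.9 kcal/mol between the separate, relaxed molecules of the two sides, in electronic energy at B3LYP-D3(BJ)/def2-SVP in the gas phase.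

The first single point yields a 21.9 kcal/mol barrier above the separated molecules, in electronic energy at B3LYP/6-31G(d)//B3LYP-D3(BJ)/def2-SVP in the gas phase. Its counterpart for the whole step is a reaction energy that comes to -64.2 kcal/mol between the separate, relaxed molecules of the two sides, in electronic energy at B3LYP/6-31G(d)//B3LYP-D3(BJ)/def2-SVP in the gas phase. With B3LYP-D3(BJ)/def2-SVP as the reference, B3LYP/6-31G(d)//B3LYP-D3(BJ)/def2-SVP gives a barrier, counted from the separated molecules, that is 7.2 kcal/mol higher, in electronic energy in the gas phase.

The next single point changes only the basis set of the level of the geometries. Here the result is an 18.6 kcal/mol barrier above the separated molecules, in electronic energy at B3LYP-D3(BJ)/def2-TZVP//B3LYP-D3(BJ)/def2-SVP in the gas phase. Across the whole step stands a reaction energy that comes to -63.9 kcal/mol between the separate, relaxed molecules of the two sides, in electronic energy at B3LYP-D3(BJ)/def2-TZVP//B3LYP-D3(BJ)/def2-SVP in the gas phase. With B3LYP-D3(BJ)/def2-SVP as the reference, B3LYP-D3(BJ)/def2-TZVP//B3LYP-D3(BJ)/def2-SVP gives a barrier, counted from the separated molecules, that is 3.9 kcal/mol higher, in electronic energy in the gas phase.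

The last two levels share another functional and differ from each other in basis set. The one taken up now has a 20.1 kcal/mol barrier above the separated molecules, in electronic energy at M06-2X/6-311+G(d,p)//B3LYP-D3(BJ)/def2-SVP in the gas phase. For the whole step it has a reaction energy that comes to -72.0 kcal/mol between the separate, relaxed molecules of the two sides, in electronic energy at M06-2X/6-311+G(d,p)//B3LYP-D3(BJ)/def2-SVP in the gas phase. With B3LYP-D3(BJ)/def2-SVP as the reference, M06-2X/6-311+G(d,p)//B3LYP-D3(BJ)/def2-SVP gives a barrier, counted from the separated molecules, that is 5.4 kcal/mol higher, in electronic energy in the gas phase.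

What remains is the second basis set with that functional. The barrier there appears as a 23.2 kcal/mol barrier above the separated molecules, in electronic energy at M06-2X/def2-TZVP//B3LYP-D3(BJ)/def2-SVP in the gas phase. The two sides of the reaction are separated by a reaction energy that comes to -68.6 kcal/mol between the separate, relaxed molecules of the two sides, in electronic energy at M06-2X/def2-TZVP//B3LYP-D3(BJ)/def2-SVP in the gas phase. With B3LYP-D3(BJ)/def2-SVP as the reference, M06-2X/def2-TZVP//B3LYP-D3(BJ)/def2-SVP gives a barrier, counted from the separated molecules, that is 8.5 kcal/mol higher, in electronic energy in the gas phase.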